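I start with the dipole partner, `C[C:5]#[N+:6][CH2-:7]`. A methyl group sits on C5. N6 stands next to C5 and carries the formal plus charge. C7 stands on the far side of N6, with two hydrogens and the formal minus charge. This partner is the same in all four members. I fix that and move on.

Now the alkyne. The partner `O=[N+]([O-])c1ccc([C:3]#[CH:9])cc1` has one hydrogen on C9 and the 4-nitrophenyl group on C3. C9 bears that hydrogen in every member. C3 is the position that varies. The other three alkynes are `C[Si](C)(C)[C:3]#[CH:9]`, `Fc1ccc([C:3]#[CH:9])cc1` and `c1cncc([C:3]#[CH:9])c1`. In the trimethylsilyl member, silicon is bonded straight to C3, and it carries three methyl groups. In the other three members, a ring carbon is bonded to C3. Those three partners each carry a six-membered ring. That gives me two groups: silicon on C3 in one member, a ring carbon on C3 in three. The 4-nitrophenyl and 4-fluorophenyl groups hold their nitro group and their fluorine at the ring position opposite the alkyne. The 3-pyridyl group has a nitrogen in the ring itself, one ring carbon away from the carbon that bears the alkyne.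

Next, what has to happen. For the 4-nitrophenyl member the reaction is `C[C:5]#[N+:6][CH2-:7].O=[N+]([O-])c1ccc([C:3]#[CH:9])cc1>>C[C:5]1=[N:6][CH2:7][C:3](c2ccc([N+](=O)[O-])cc2)=[CH:9]1`. C5-C9 forms. C7-C3 forms. Those are the two new bonds, and they are the same in every member. The product `C[C:5]1=[N:6][CH2:7][C:3](c2ccc([N+](=O)[O-])cc2)=[CH:9]1` has a five-membered ring. Its ring runs through C5, N6, C7, C3 and C9. The C9-C3 link is triple in the alkyne and drawn double in the product, and the C5-N6 link also goes from triple to double. The group that varies stays on C3 throughout.

I take the forecaster's reasoning before any number. The forecaster reasoned that the dipole would donate into the empty orbital of the alkyne. It reasoned that a group able to lower this orbital would lower the barrier. The forecaster expected the 4-nitrophenyl member to have the lowest barrier because the nitro group would pull density through the ring. The forecaster thought the 3-pyridyl ring would withdraw less strongly and come second. The forecaster judged that fluorine would withdraw only weakly and that the 4-fluorophenyl member would come third. The forecaster argued that the trimethylsilyl group would offer no ring conjugation and that silicon would release density toward C3. It expected the three methyl groups to stand in the way of C7. The forecaster expected that the barriers would rise from the 4-nitrophenyl member through the 3-pyridyl and 4-fluorophenyl members to the trimethylsilyl member.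

Energies come in here. The level is ωB97M-V/def2-TZVP//B3LYP-D3(BJ)/def2-SVP in the gas phase, the energies are given in electronic energy and a barrier is counted from the separated molecules, unless something else is named.

The four barriers, in sequence. The blind forecast that the barriers would rise in the order the 4-nitrophenyl member, the 3-pyridyl member, the 4-fluorophenyl member and the trimethylsilyl member does not hold: in rising order of the barrier in electronic energy above the separated molecules at ωB97M-V/def2-TZVP//B3LYP-D3(BJ)/def2-SVP in the gas phase: the 4-nitrophenyl member, 5.8 kcal/mol, and the trimethylsilyl member, 6.2 kcal/mol, about the same; the 3-pyridyl member, 7.4 kcal/mol, and the 4-fluorophenyl member, 8.1 kcal/mol, about the same. The four members span a range of 2.3 kcal/mol between the lowest and the highest value of the barrier in electronic energy above the separated molecules at ωB97M-V/def2-TZVP//B3LYP-D3(BJ)/def2-SVP in the gas phase in the series.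

Does the reaction energy change from member to member? In the calculation, in rising order of the reaction energy in electronic energy between the separate, relaxed molecules of the two sides at ωB97M-V/def2-TZVP//B3LYP-D3(BJ)/def2-SVP in the gas phase: the 4-nitrophenyl member, -98.0 kcal/mol, and the 3-pyridyl member, -97.6 kcal/mol, and the 4-fluorophenyl member, -97.5 kcal/mol, about the same; the trimethylsilyl member, -90.2 kcal/mol.

Now the transition state itself. The bond orders are of Wiberg's kind, in the IAO basis, at B3LYP-D3(BJ)/def2-SVP. The transition state is early in all four members.

I take the C5-C9 distance. The optimised structures have a C5-C9 distance of 2.32 Å at the transition state of the 4-nitrophenyl member and a C5-C9 distance of 2.36 Å at the transition state of the trimethylsilyl member. Beside those stand a C5-C9 distance of 2.35 Å at the transition state of the 4-fluorophenyl member and a C5-C9 distance of 2.34 Å at the transition state of the 3-pyridyl member.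

How evenly do the two new bonds develop? The computed values include a synchronicity of 0.68 at the transition state of the 4-nitrophenyl member and a synchronicity of 0.90 at the transition state of the trimethylsilyl member. Alongside them I note a synchronicity of 0.86 at the transition state of the 4-fluorophenyl member and a synchronicity of 0.83 at the transition state of the 3-pyridyl member.

I check the bond orders as well. C5-C9 has covered 21% of the way to its product bond order at the transition state of the 4-nitrophenyl member, and C7-C3 has covered 11% of the way to its product bond order. C5-C9 has covered 20% of the way to its product bond order at the transition state of the trimethylsilyl member, and C7-C3 has covered 17% of the way to its product bond order. For the remaining pair, the two forming bonds have made 18% of their change in bond order on average at the transition state of the 4-fluorophenyl member, and the two forming bonds have made 17% of their change in bond order on average at the transition state of the 3-pyridyl member.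

One distance remains. In the calculation, in rising order of the length of C7-C3 at the transition state: the 4-fluorophenyl member, 2.64 Å; the 3-pyridyl member, 2.68 Å, and the trimethylsilyl member, 2.69 Å, about the same; the 4-nitrophenyl member, 2.79 Å.

And the C7-C3 distance at the transition state: does it go along with the barrier?

Among the four members, in every pair that differs in both, the lower barrier in electronic energy above the separated molecules at ωB97M-V/def2-TZVP//B3LYP-D3(BJ)/def2-SVP in the gas phase goes with the longer C7-C3 distance at the transition state; in one further pair the barrier differs though that distance does not.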